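The bonds to be made and broken carry their atom labels in the reaction as drawn: `C[N:5]1N[C:2](=O)[CH2:9][CH2:4]1>>[CH2:9]=[CH2:4].C[N:5]1N[C:2]1=O`. What changes in this step is this: a carbon-nitrogen bond forms, a carbon-carbon bond breaks, a carbon-nitrogen bond breaks and a carbon-carbon single bond becomes a double bond; the class of this step holds steps that start from one molecule, taken from two public data sets and computed anew, that share one pattern of such changes with it. Of a structure only the changing bonds, and which of them have an atom in common, decide on membership; 10 non-hydrogen atoms is the largest member's size.

N5-C2 is the one bond to form, C9-C2 and C4-N5 are the two to break, and C4-C9 rises to a double bond. The reactant is a saturated five-membered ring of two adjacent nitrogens and three carbons, a cyclic hydrazide. N5 carries a methyl group and is bonded to C4 and to the unlabelled ring nitrogen, which bears a hydrogen. That unlabelled nitrogen is bonded to C2, the carbonyl carbon of the ring. C2 is bonded to C9, and C9 and C4 are two methylene carbons bonded to each other. N5 and C2 have the unlabelled nitrogen between them and share no bond in the reactant. At the saddle point N5, C2, C9 and C4 form a ring of four atoms. The step gives two molecules. One is ethene, `[CH2:9]=[CH2:4]`, in which C4 and C9 are joined by the new double bond. The other, `C[N:5]1N[C:2]1=O`, has a new three-membered ring, in which C2 bears the carbonyl oxygen and both nitrogens, and N5 bears the methyl group, C2 and the unlabelled nitrogen.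

In this class one molecule passes through the saddle point; its barriers here are measured from the minimum at the reactant end of the path, at B3LYP-D3(BJ)/def2-SVP, gas phase, on that level's own geometries and harmonic frequencies. Zero-point energy is what a molecule's vibrations keep at absolute zero; a barrier takes in its change from starting point to saddle point. For this step the calculation gives 97.0 kcal/mol in electronic energy and 92.7 kcal/mol with zero-point energy: its correction is -4.3 kcal/mol. Four in five of 387 counted steps of the class show a correction from -3.4 kcal/mol to -1.6 kcal/mol, median -2.6 kcal/mol; this step's correction lies under that range. With only the electronic barrier of a further step in hand: take off 2.6 kcal/mol, keep 1.0 kcal/mol as margin; at least four of five counted steps lay inside. Here: 94.4 kcal/mol with the median correction, 92.7 kcal/mol by the calculation: 1.7 kcal/mol apart, outside the margin.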